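`CO[c:7]1[cH:5][cH:4]o[cH:6]1.COC(=O)[CH:2]=[O:8]`

Start with the ring of atoms in which the bonds change, and trace it with me: C2, C4, C5, C7, C6, O8 and back to C2. At the saddle point the reacting atoms form a ring of six atoms, in the endo shape, with the ester carbonyl group s-cis to the reacting C2-O8 double bond. Where do these atoms come from? Four of them belong to the furan `CO[c:7]1[cH:5][cH:4]o[cH:6]1`, which carries a methoxy group on C7. The other two are the aldehyde carbon and oxygen of `COC(=O)[CH:2]=[O:8]`, whose C2 bears a methyl ester group.

Now read the changes off the drawn structures. C4-C2 forms, and C6-O8 forms as well, which ties the aldehyde across the furan. Inside the furan, C4-C5 drops to a single bond and C7-C6 drops to a single bond, while C5-C7 rises to a double bond. In the aldehyde, C2-O8 drops to a single bond. What you get is the bicyclic product `COC(=O)[C@H:2]1[O:8][C@@H:6]2O[C@H:4]1[CH:5]=[C:7]2OC`, with the methoxy group still on C7.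

You know what moves. How high is the barrier, and how does its value depend on the level that is asked? Before any energy you need the convention: the level is B3LYP-D3(BJ)/def2-SVP in the gas phase and the energies are given in electronic energy, unless something else is named; a barrier is counted from the separated molecules. The saddle point and the minima on both sides were optimised there, and every other level is a single point on those structures.

The optimisation itself yields a barrier in electronic energy above the separated molecules at B3LYP-D3(BJ)/def2-SVP in the gas phase that comes to 11.7 kcal/mol. What do the two single points of the next family of levels give? You find a barrier in electronic energy above the separated molecules at M06-2X/6-31G(d)//B3LYP-D3(BJ)/def2-SVP in the gas phase that comes to 11.2 kcal/mol. With the other basis set the calculation has a barrier in electronic energy above the separated molecules at M06-2X/6-311+G(d,p)//B3LYP-D3(BJ)/def2-SVP in the gas phase that comes to 13.4 kcal/mol. Then comes the remaining pair of levels. Here the step shows a barrier in electronic energy above the separated molecules at ωB97X-D/def2-SVP//B3LYP-D3(BJ)/def2-SVP in the gas phase that comes to 13.6 kcal/mol. The last single point returns a barrier in electronic energy above the separated molecules at ωB97X-D/6-311+G(d,p)//B3LYP-D3(BJ)/def2-SVP in the gas phase that comes to 15.4 kcal/mol.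

What about the reaction energies? At the geometry's own level the step has a reaction energy of -5.1 kcal/mol in electronic energy between the separate, relaxed molecules of the two sides at B3LYP-D3(BJ)/def2-SVP in the gas phase. Next you read a reaction energy of -12.3 kcal/mol in electronic energy between the separate, relaxed molecules of the two sides at M06-2X/6-31G(d)//B3LYP-D3(BJ)/def2-SVP in the gas phase. Beside it stands a reaction energy of -9.2 kcal/mol in electronic energy between the separate, relaxed molecules of the two sides at M06-2X/6-311+G(d,p)//B3LYP-D3(BJ)/def2-SVP in the gas phase. The remaining pair brings a reaction energy of -9.2 kcal/mol in electronic energy between the separate, relaxed molecules of the two sides at ωB97X-D/def2-SVP//B3LYP-D3(BJ)/def2-SVP in the gas phase. It closes with a reaction energy of -6.9 kcal/mol in electronic energy between the separate, relaxed molecules of the two sides at ωB97X-D/6-311+G(d,p)//B3LYP-D3(BJ)/def2-SVP in the gas phase.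

Now set each barrier against the geometry's own level, in the same order. Going from B3LYP-D3(BJ)/def2-SVP to M06-2X/6-31G(d)//B3LYP-D3(BJ)/def2-SVP, in electronic energy in the gas phase, moves the barrier, counted from the separated molecules, by 0.4 kcal/mol, which counts as about the same. Going from B3LYP-D3(BJ)/def2-SVP to M06-2X/6-311+G(d,p)//B3LYP-D3(BJ)/def2-SVP, in electronic energy in the gas phase, raises the barrier, counted from the separated molecules, by 1.7 kcal/mol. Going from B3LYP-D3(BJ)/def2-SVP to ωB97X-D/def2-SVP//B3LYP-D3(BJ)/def2-SVP, in electronic energy in the gas phase, raises the barrier, counted from the separated molecules, by 1.9 kcal/mol. Going from B3LYP-D3(BJ)/def2-SVP to ωB97X-D/6-311+G(d,p)//B3LYP-D3(BJ)/def2-SVP, in electronic energy in the gas phase, raises the barrier, counted from the separated molecules, by 3.7 kcal/mol.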